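Take the two molecules as drawn, one at a time. The diene is `Cl[C:2]([CH:9]=[CH2:4])=[CH2:8]`, and you can see the chlorine sitting on C2, an internal carbon. Next to C2 stand the methylene end C8 and the carbon C9, and C9 carries the other methylene end, C4. The partner is `N#C[C:1](C#N)=[CH2:7]`: C1 bears two cyano groups, and its neighbour C7 is a methylene end.

How can these two meet? Each end of the diene must bond to one carbon of the partner, so there are two ways to pair them. The para path is `Cl[C:2]([CH:9]=[CH2:4])=[CH2:8].N#C[C:1](C#N)=[CH2:7]>>N#C[C:1]1(C#N)[CH2:4][CH:9]=[C:2](Cl)[CH2:8][CH2:7]1`: C4-C1 and C8-C7 form. The meta path is `Cl[C:2]([CH:9]=[CH2:4])=[CH2:8].N#C[C:1](C#N)=[CH2:7]>>N#C[C:1]1(C#N)[CH2:8][C:2](Cl)=[CH:9][CH2:4][CH2:7]1`: C4-C7 and C8-C1 form. On both paths C9-C2 rises to a double bond, C4-C9 and C2-C8 drop to single bonds, and C1-C7 drops to a single bond. At the transition state the reacting atoms form a ring of six atoms on either path.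

What would you expect from these structures alone? The forecaster reasoned that the two cyano groups would make C7 the electrophilic site. It reasoned that the lone pair on chlorine would push electron density toward C8, and that C8 would be the more nucleophilic end. The forecaster expected that attack of C8 on C7 would place positive character on C2, C9 and C4, with the chlorine lone pair stabilizing it directly from a terminal position. The forecaster expected that attack of C4 on C7 would put the chlorine on the central carbon of C9, C2 and C8, where the lone pair should do little. The forecaster expected that the para path would have the lower barrier, and it guessed a size for the gap as well.

The level is ωB97M-V/def2-TZVP//B3LYP-D3(BJ)/def2-SVP in the gas phase, the energies are given in electronic energy and a barrier is counted from the separated molecules, unless something else is named. The blind forecast that the para path would have the lower barrier holds: the barrier in electronic energy above the separated molecules at ωB97M-V/def2-TZVP//B3LYP-D3(BJ)/def2-SVP in the gas phase on the meta path, 16.1 kcal/mol, is higher than that on the para path, 13.8 kcal/mol. On the size of the gap, the blind forecast of 2.5 kcal/mol for the gap by which the para path would lie below the other, both barriers taken in electronic energy above the separated molecules at ωB97M-V/def2-TZVP//B3LYP-D3(BJ)/def2-SVP in the gas phase, came out 0.2 kcal/mol too large, which counts as a hit.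

Now the fork itself: the para path is favoured over the meta path, of the paths computed, and the barrier in electronic energy above the separated molecules at ωB97M-V/def2-TZVP//B3LYP-D3(BJ)/def2-SVP in the gas phase of the meta path lies 2.3 kcal/mol above that of the para path.

What do the two transition states look like from the inside? By bond order is meant the Wiberg bond order in the IAO basis, by charge the IAO charge, at B3LYP-D3(BJ)/def2-SVP. The transition state is early in both paths.

How far has each new bond come? Take the para pairing. C8-C7 has made 49% of its change in bond order at the para transition state, and C4-C1 has made 15% of its change in bond order. At the para transition state, C8-C7 is further along than C4-C1.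

Now the other pairing. C4-C7 has made 49% of its change in bond order at the meta transition state, and C8-C1 has made 21% of its change in bond order. At the meta transition state, C4-C7 is further along than C8-C1.

And the products? The reaction energy in electronic energy between the separate, relaxed molecules of the two sides at ωB97M-V/def2-TZVP//B3LYP-D3(BJ)/def2-SVP in the gas phase on the para path, -48.0 kcal/mol, and that on the meta path, -47.5 kcal/mol, are about the same.

You can finish with a second pair of barriers. The barrier in electronic energy above the separated molecules at B3LYP-D3(BJ)/def2-SVP in the gas phase on the para path, 6.5 kcal/mol, is lower than that on the meta path, 9.3 kcal/mol.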